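Notes to self. Bonds to make and break in `O=[C:7]=[CH:5]/[CH:2]=[C:9](/Cc1ccccc1)[CH:3]=[CH2:4]>>O=[C:7]1[CH2:4][CH:3]=[C:9](Cc2ccccc2)[CH:2]=[CH:5]1`: C7-C4 forms, and that is the one new bond, with nothing breaking outright. The rest is a reshuffling along the chain. C5-C2 rises to a double bond, and C9-C3 rises to a double bond. C7-C5 drops to a single bond, C2-C9 drops to a single bond, and C3-C4 drops to a single bond. Quick tally: three carbon-carbon double bonds in the chain on the left, two in the ring on the right, plus the new ring bond.

Now walk along the reactant `[CH2:4]=[CH:3]/[C:9](=[CH:2]\[CH:5]=[C:7]=O)Cc1ccccc1` from the oxygen end. The ketene carbon C7 carries the oxygen and is double-bonded to C5. C5 is joined to C2, and C2 is double-bonded to C9. C9 carries the benzyl group and the vinyl arm, which runs through C3 to the methylene carbon C4. As drawn, the C2-C9 double bond has the ketene arm and the vinyl arm on the same side. The chain reads C7, C5, C2, C9, C3, C4, so joining its two ends closes a six-membered ring.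

That gives the product `O=[C:7]1[CH:5]=[CH:2][C:9](Cc2ccccc2)=[CH:3][CH2:4]1`, a cyclohexadienone. C7 is now a ring ketone carbon bonded to C5 and C4. The oxygen stays on C7, and no hydrogen changes atoms, so reactant and product are isomers. How high is the barrier to closing C7-C4?

Energies are electronic, at B3LYP-D3(BJ)/def2-SVP; the barrier is counted from the minimum at the reactant end of the path; each number in a solvent rests on single points at the gas-phase geometries and is set against the gas phase; 0.5 kcal/mol or less counts as about the same.

The calculation gives this ring closure a barrier of 7.1 kcal/mol in the gas phase.

The conductor-like model lowers the barrier by 0.4 kcal/mol in acetonitrile and lowers it by 0.2 kcal/mol in toluene: both count as about the same as in the gas phase.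

In the product, C4 is the one ring carbon with two hydrogens.

SMD lowers the barrier by 0.6 kcal/mol in acetonitrile and lowers it by 0.5 kcal/mol in toluene: the second counts as about the same as in the gas phase.

Which of the two continuum models is used, the conductor-like one or SMD, moves the barrier by no more than 0.5 kcal/mol for either solvent.

The benzyl group on C9 stays outside the new ring as drawn, and its phenyl ring is untouched.

By charge is meant the IAO charge.

The labelled atoms are the chain carbons C7, C5, C2, C9, C3 and C4 as drawn; at them C7-C4 forms, C5-C2 and C9-C3 rise to double bonds, and C7-C5, C2-C9 and C3-C4 drop to single bonds.

At the transition state the labelled atoms bear 0.13 e less charge, signs aside, than at the reactant end of the path.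

Take 100 steps computed alike whose labelled atoms bear over 0.10 e less charge, signs aside, at the transition state: acetonitrile in the conductor-like model lowers the barrier in 31 of them, leaves it about the same in 35 and raises it in 34; this step is among the 35 with about the same barrier; in SMD acetonitrile lowers this step's barrier.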